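Question: in `C[C:3](C)=[CH:4][CH2:7][O:5][CH:6]=[CH2:2]>>C[C:3](C)([CH2:2][CH:6]=[O:5])[CH:4]=[CH2:7]`, among the atoms of the allyl vinyl ether, does the charge of the ether oxygen change most on the way to the transition state?

Answer: The reactant `C[C:3](C)=[CH:4][CH2:7][O:5][CH:6]=[CH2:2]` is an allyl vinyl ether with two methyl groups on the outer carbon of its allyl double bond; the product `C[C:3](C)([CH2:2][CH:6]=[O:5])[CH:4]=[CH2:7]` is an aldehyde with a quaternary carbon and a terminal vinyl group. One bond forms, C2-C3, and one bond breaks, O5-C7. The reacting atoms form a ring of six atoms at the transition state, in the boat shape.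

Atom by atom, the IAO charge, at B3LYP-D3(BJ)/def2-SVP, in e at the reactant end of the path, then at the transition state, then at the product end: C2 -0.40, -0.36, -0.29; C6 0.07, 0.15, 0.27; O5 -0.33, -0.44, -0.37; C7 -0.04, -0.14, -0.30; C4 -0.18, -0.18, -0.12; C3 0.04, 0.11, 0.06. O5 is the ether oxygen between the vinyl group and the allyl methylene, and C7 is that methylene carbon, bonded to O5 in the reactant and a terminal alkene carbon in the product; on the way to the transition state O5 and C7 have become more negative by 0.11 e and 0.10 e: the two largest such shifts among the labelled atoms.

Bond by bond, the Wiberg order (IAO basis, at B3LYP-D3(BJ)/def2-SVP) at the reactant end of the path, the transition state, the product end: C2-C3 0.00, 0.26, 0.95; O5-C7 0.93, 0.33, 0.00; C6-O5 1.09, 1.44, 1.93; C7-C4 1.03, 1.47, 1.98; C2-C6 1.86, 1.51, 1.00; C4-C3 1.86, 1.45, 0.99. O5-C7 is the bond from the ether oxygen to the allyl methylene, and C2-C3 joins the terminal vinyl carbon to the carbon that bears the two methyl groups; of the bonds that form or break, O5-C7, which breaks, has come furthest at the transition state, 64% of its change in bond order, and C2-C3, which forms, least, 27%. A synchronicity of 1 would mean that the bonds that form or break (C2-C3 and O5-C7) have all gone through the same share of their change in bond order at the transition state; it is 0.59, and the bonds that only change their order are not counted in it. The Wiberg orders of an atom's own changing bonds, summed at the reactant end of the path, then at the transition state, then at the product end: O5 (O5-C7 and C6-O5): 2.02, 1.77, 1.93, with its lowest value at the transition state; C7 (O5-C7 and C7-C4): 1.96, 1.80, 1.98, with its lowest value at the transition state. For this rearrangement of the allyl vinyl ether to the aldehyde the calculation gives a barrier of 38.4 kcal/mol in electronic energy above the reactant at its lowest located minimum at ωB97M-V/def2-TZVP//B3LYP-D3(BJ)/def2-SVP in the gas phase.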